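What the forecaster could see: the structures, the bonds that change, the level, the medium and the question. What it could not see: any number of the calculation.

Partner A is `O=[C:8]=[CH:4]Br`, which bears C4 and C8, and partner B is `CC(C)(C)[CH:6]=[O:5]`, which bears O5 and C6. Bromine sits on C4, and the tert-butyl group sits on C6. C4-C6 forms and C8-O5 forms, while C4-C8 drops to a single bond and C6-O5 drops to a single bond. C8 keeps its other oxygen as a carbonyl. The product, `CC(C)(C)[C@@H]1OC(=O)[C@H]1Br`, is drawn with a four-membered ring.

From these structures the forecaster reasoned that C8 would be the electrophilic carbon and C4 the nucleophilic one. It reasoned that O5 would be the nucleophilic end of partner B and C6 the electrophilic end. The forecaster expected the two new bonds to form in a polar and uneven way. It expected O5 to attack C8 at the front of the process and C4-C6 to trail behind. The forecaster concluded that the saddle point should show C8-O5 short and C4-C6 still long.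

The forecaster thought the bromine on C4 would pull electron density out of partner A and make C8 more electrophilic. That pull should ease the barrier. The forecaster reasoned that with no catalyst or solvent the charge separation would go unstabilised, and that this would push the barrier back up. The forecaster guessed a definite value for the barrier above the prereactive complex, along with a definite length for each forming bond.

The forecaster argued that one bond would be far along and the other barely begun. It argued that partner A would have to bend and that C6 would have to pyramidalise by then. The forecaster concluded that the transition state would be central.

Now the calculation, geometry before energies. The path has a single stage. The saddle point on it carries a single imaginary frequency of 336i cm-1. Which bonds does that mode stretch? C8-O5 makes up 75% of the stretching of the two forming bonds in the imaginary mode, and C4-C6 makes up 25% of the stretching of the two forming bonds in the imaginary mode.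

The target for the carbon-carbon bond is C4-C6 measuring 1.54 Å at the product end of the path. The optimised saddle point has C4-C6 measuring 2.39 Å at the transition state. The forecast of 2.40 Å for C4-C6 is 0.01 Å longer than the calculated value and counts as a hit.

For the carbon-oxygen bond the target is C8-O5 measuring 1.37 Å at the product end of the path. The same structure has C8-O5 measuring 1.69 Å at the transition state, and the forecast of 1.80 Å for C8-O5 is 0.11 Å longer than the calculated value and counts as a hit.

Energies next: what follows is electronic energy at ωB97M-V/def2-TZVP on geometries from B3LYP-D3(BJ)/def2-SVP in the gas phase wherever nothing else is named, with each barrier counted from the complex of the two partners.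

What do the frontier orbitals of the two partners look like? Partner A has the HOMO of partner A at -6.5 eV at B3LYP-D3(BJ)/def2-SVP and the LUMO of partner A at -2.3 eV at B3LYP-D3(BJ)/def2-SVP. Partner B has the HOMO of partner B at -6.9 eV at B3LYP-D3(BJ)/def2-SVP and the LUMO of partner B at -0.7 eV at B3LYP-D3(BJ)/def2-SVP. Across the pair, the gap from the HOMO of partner A to the LUMO of partner B at B3LYP-D3(BJ)/def2-SVP, 5.8 eV, is larger than the gap from the HOMO of partner B to the LUMO of partner A at B3LYP-D3(BJ)/def2-SVP, 4.6 eV.

What does each partner pay to reach the saddle point? The electronic distortion energy of partner B at B3LYP-D3(BJ)/def2-SVP in the gas phase, 5.7 kcal/mol, is smaller than that of partner A, 21.4 kcal/mol. Against that payment stands an electronic interaction energy of -13.8 kcal/mol between the two distorted partners at the transition state at B3LYP-D3(BJ)/def2-SVP in the gas phase. The 21.4 kcal/mol of electronic energy to distort partner A, the 5.7 kcal/mol of electronic energy to distort partner B and the electronic interaction energy of -13.8 kcal/mol between them add up to the barrier of 13.3 kcal/mol in electronic energy above the separated molecules at B3LYP-D3(BJ)/def2-SVP in the gas phase.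

And the two ends of the path? The step as a whole comes with a reaction energy of -32.7 kcal/mol in electronic energy between the minima at the two ends of the path at ωB97M-V/def2-TZVP//B3LYP-D3(BJ)/def2-SVP in the gas phase.

How high is the climb from the complex? It comes out as a 22.0 kcal/mol barrier in electronic energy above the complex of the two partners at ωB97M-V/def2-TZVP//B3LYP-D3(BJ)/def2-SVP in the gas phase. The blind forecast of 22.0 kcal/mol for the barrier in electronic energy above the complex of the two partners at ωB97M-V/def2-TZVP//B3LYP-D3(BJ)/def2-SVP in the gas phase is exactly the calculated value and counts as a hit.

That leaves the look of the saddle point, and here a convention is needed: the bond orders are of Wiberg's kind, in the IAO basis, at B3LYP-D3(BJ)/def2-SVP. The forming bonds carry a C4-C6 bond order of 0.27 at the transition state and a C8-O5 bond order of 0.52. The two bonds drawn double in the partners carry a C4-C8 bond order of 1.36 and a C6-O5 bond order of 1.42. Put as progress, C4-C6 has made 28% of its change in bond order, and C8-O5 has made 49% of its change in bond order. The two forming bonds have made 38% of their change in bond order on average, alongside a synchronicity of 0.73 at the transition state. As to where the saddle point sits on the path, the blind forecast that the transition state would be central does not hold: this is an early transition state.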